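Read off the drawing `C[C:3]#[C:6][CH2:9][N@@+:2](C)(c1ccc([N+](=O)[O-])cc1)[O-:8]>>C[C:3](=[C:6]=[CH2:9])[O:8][N:2](C)c1ccc([N+](=O)[O-])cc1`, nitrogen N2 of the reactant carries four groups: a methyl group, a phenyl ring with a nitro group para to N2, the oxygen O8, and the methylene carbon C9. N2 bears a formal positive charge and O8 a formal negative charge. C9 links N2 to the alkyne carbon C6. The other alkyne carbon, C3, carries a methyl group.

The step drawn here, read from left to right, is a [2,3] shift of propargylamine N-oxides to O-allenyl hydroxylamines.

Which atoms have to connect, and which have to part? No bond joins O8 to C3 in the reactant, and the two are the ends of a chain of five atoms: O8, N2, C9, C6, C3. In the step, C3-O8 forms, at the alkyne carbon that carries the methyl group. At the other end of the chain, C9-N2 breaks, and the methylene carbon C9 parts from the nitrogen.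

What becomes of the carbon chain between these two bonds? C3-C6 is a triple bond in the reactant and a double bond in the product. C6-C9 is a single bond in the reactant and rises to a double bond.

What is new in the product? Here C3, C6 and C9 form an allene with a methylene end at C9. C3 bears the methyl group and O8, and N2 carries three single bonds, with no formal charge left on N2 or O8.

One level throughout, B3LYP-D3(BJ)/def2-SVP, geometries and harmonic frequencies included; 298.15 K, an ideal gas at 1 atm; in this class one molecule passes through the saddle point; each barrier is taken from the reactant at its lowest located minimum. Three terms lead from the electronic barrier to the free energy of activation: zero-point energy, thermal enthalpy, and minus the temperature times the entropy, each as a change. This step's barrier goes from 11.2 kcal/mol in electronic energy to 8.5 kcal/mol in free energy: by -2.7 kcal/mol. One molecule keeps its translation and nearly all its rotation: the entropy term alone comes to -1.1 kcal/mol. The corrections of 36 counted steps of the class have a median of -1.8 kcal/mol; four fifths lie from -2.1 kcal/mol to -0.8 kcal/mol; the step told here lies under that range. To estimate a further step of this class, take 1.8 kcal/mol off its electronic barrier and expect to be within 1.0 kcal/mol, as for at least four in five counted steps. The rule's answer for this step is 9.4 kcal/mol, the calculated barrier 8.5 kcal/mol; they part by 0.9 kcal/mol: inside the margin; the margin is the greater distance from the median to an end of the range, so a step past the end nearer the median may still fall inside it. B3LYP-D3(BJ)/def2-SVP puts this step's electronic barrier too low: on the same geometries ωB97M-V/def2-TZVP gives 19.1 kcal/mol.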